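Which bonds have to be made and broken in `C[N+:6](C)([CH2:9][CH3:1])[CH-:2][c:4]1ccccc1Cl>>[CH2:1]=[CH2:9].C[N:6](C)[CH2:2][c:4]1ccccc1Cl`?

H1-C2 has to form, and H1-C1 and C9-N6 have to break. The step drawn here, read from left to right, is an alpha',beta elimination of a free ammonium ylide over five centres, the ylide carbon taking the beta hydrogen, giving an alkene and a tertiary amine.

The reactant `[CH3:1][CH2:9][N+:6](C)(C)[CH-:2][c:4]1ccccc1Cl` is one molecule that carries both formal charges on directly bonded atoms: N6 bears the positive charge and C2 the negative one. N6 holds four carbons: two methyl groups, C9 of an ethyl group, and C2. In that ethyl group C9 is the methylene end on N6 and C1 is the methyl end, with H1 among its three hydrogens. C2 carries one hydrogen of its own and is bonded to C4 of a benzene ring, and the ring carbon next to C4 bears a chlorine. C1-C9 rises to a double bond in ethene, `C=C`. The other product, `C[N:6](C)[CH2:2][c:4]1ccccc1Cl`, has a neutral N6 with three carbons on it, and C2 in that amine is a methylene group between N6 and C4.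

No structure was relaxed in a solvent model: each such model acts on the gas-phase geometries as they are; each barrier stands above the reactant at its lowest located minimum; every barrier here is an electronic energy at B3LYP-D3(BJ)/def2-SVP. This step has a barrier of 18.1 kcal/mol in a conductor-like polarizable continuum model of acetonitrile and one of 19.6 kcal/mol in the SMD (solvation model based on density) continuum model of acetonitrile; the shift with the change of model is +1.5 kcal/mol. Among the steps counted for the class, 35 in all, the median of the shifts is +1.5 kcal/mol, and +1.0 kcal/mol to +1.7 kcal/mol is the span of eight in ten; this step, itself counted, lies within that span. Should a further step of the class come up, the barrier in the SMD model of acetonitrile is estimated as the one in the conductor-like model of acetonitrile plus 1.5 kcal/mol; that estimate has a margin of 0.5 kcal/mol, the farthest that the span runs from its median; the margin is on the shift alone, not on how true either model is. Put to this step, the rule gives 18.1 kcal/mol plus 1.5 kcal/mol, or 19.6 kcal/mol: to the tenth the barrier computed in the SMD model of acetonitrile; the barrier in the conductor-like model of acetonitrile, left as it is, lies 1.5 kcal/mol from the value computed in the SMD model of acetonitrile. On the same geometries the more reliable ωB97M-V/def2-TZVP puts this step's gas-phase barrier 9.9 kcal/mol higher than B3LYP-D3(BJ)/def2-SVP does.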